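The step `OC1[CH2:3][CH:5]1[OH:1].O=[C:8]=[NH:6]>>O=[C:8]([NH2:6])[CH2:3]C(O)[CH:5]=[O:1]` has two bonds to make, C3-C8 and N6-H1, and two to break, C3-C5 and O1-H1. Steps of two public data sets, computed anew, with the same pattern of forming, breaking and order-changing bonds between the same elements make up its class. The first molecule, `OC1[CH2:3][CH:5]1[OH:1]`, is a cyclopropane with a hydroxyl group on each of two ring carbons. Its three-membered ring is made up of C3, C5 and a third carbon that carries no label. C3 is the methylene corner of the ring and bears two hydrogens and no other group. C5 bears one hydrogen and the hydroxyl group of O1, whose hydrogen is H1. The unlabelled ring carbon bears the other hydroxyl group and one hydrogen. The second molecule, `[NH:6]=[C:8]=O`, is isocyanic acid: N6, with its one hydrogen, is double-bonded to C8, and C8 is double-bonded to an oxygen and bears no hydrogen. H1 leaves O1 and ends up on N6. The C3-C5 bond breaks and opens the ring, and the C3-C8 bond joins the ring's methylene carbon to the carbon of the second molecule. The C5-O1 bond rises to a double bond, and the C8-N6 bond drops to a single bond. At the saddle point the reacting atoms O1, H1, N6, C8, C3 and C5 form a ring of six atoms. The product, `[NH2:6][C:8](=O)[CH2:3]C(O)[CH:5]=[O:1]`, has no ring: it is an open chain with a primary amide at C8 on one end and an aldehyde at C5 on the other, and between them stand C3 and the carbon with the remaining hydroxyl group. On geometries from B3LYP-D3(BJ)/def2-SVP throughout: electronic energies in the gas phase, with barriers from the separated molecules. 43.6 kcal/mol at B3LYP/def2-SVP, 38.4 kcal/mol at B3LYP-D3(BJ)/def2-SVP: this step's barrier moves by -5.2 kcal/mol between the two. Among the 130 steps of its class computed alike the median move is -6.7 kcal/mol; between -8.1 kcal/mol and -5.5 kcal/mol lie eight of ten: this step lies over the upper end of that span. Add the class's median to a barrier at B3LYP/def2-SVP: in eight of ten or more of these steps the sum lay within 1.4 kcal/mol of the barrier at B3LYP-D3(BJ)/def2-SVP; on a next step of the class allow for as much. On this step itself 43.6 kcal/mol with the median added gives 36.9 kcal/mol, 1.5 kcal/mol from the 38.4 kcal/mol at B3LYP-D3(BJ)/def2-SVP: outside that allowance; with nothing added the two barriers lie 5.2 kcal/mol apart; this step is one of the 130 steps counted.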